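Which groups sit on the reacting atoms? Read them off the drawing and take nothing else on trust: `C/[N:7]=[CH:2]/C.N/[CH:6]=[CH:4]\N>>C[N:7]1[C@H:4](N)[C@H:6](N)[C@@H:2]1C`. N7 carries a methyl group, and C2 carries a methyl group and one hydrogen. C4 and C6 each carry an amino group and one hydrogen. In `C/[CH:2]=[N:7]/C` a double bond joins C2 and N7; in `N/[CH:6]=[CH:4]\N` a double bond joins C4 and C6. Two bonds form, C2-C6 and N7-C4. C4-C6 drops to a single bond, and C2-N7 drops to a single bond. The drawn product holds a ring of four atoms: N7, C4, C6 and C2.

What should such a drawing lead one to think? The forecaster reasoned that a thermal closure of this kind would be disfavoured on orbital grounds. It reasoned that the two bonds would form asynchronously along a polarized route. The forecaster judged C4 and C6 to be nucleophilic carbons because of their amino groups. The forecaster judged C2 to be the electrophilic end of the carbon-nitrogen double bond. The forecaster expected C6 to attack C2 first, and it expected negative charge to gather on N7 and positive charge on C4. Only then should N7 swing in and bond to C4. So C2-C6 was expected to form before N7-C4, with a zwitterion-like stretch in between and two stages along the path. The forecaster thought the loss of both double bonds would cost energy, but it thought the polar match would ease the barrier. The forecaster concluded that the transition state would be central overall.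

First the terms: energies are given in electronic energy at B3LYP-D3(BJ)/def2-SVP in the gas phase, unless something else is named, and a barrier is counted from the complex of the two partners. Bond orders are Wiberg bond orders in the IAO basis.

Where do C2-C6 and N7-C4 stand on the climb? At 26% of the stretch of the path in which the bonds change the electronic energy at B3LYP-D3(BJ)/def2-SVP in the gas phase is 50.1 kcal/mol above the complex of the two partners, with C2-C6 at 1.95 Å (bond order 0.35), N7-C4 at 2.50 Å (0.05).

Where does the transition state lie? The transition state lies at 34% of the stretch of the path in which the bonds change. The blind forecast that the transition state would be central does not hold: judged by how far the bond changes have come, the transition state is early.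

How high is that saddle point? The calculation finds a 55.4 kcal/mol barrier in electronic energy above the complex of the two partners at B3LYP-D3(BJ)/def2-SVP in the gas phase. Next to it stands a 55.4 kcal/mol barrier in electronic energy above the complex of the two partners at ωB97M-V/def2-TZVP//B3LYP-D3(BJ)/def2-SVP in the gas phase. On the height, the blind forecast of 29.0 kcal/mol for the barrier in electronic energy above the complex of the two partners at B3LYP-D3(BJ)/def2-SVP in the gas phase lies 26.4 kcal/mol under the calculated value.

How do the two new bonds compare at that saddle point? At the transition state, N7-C4 is less advanced than C2-C6. As to the sequence, the blind forecast that C2-C6 would change before N7-C4 along the path has the numbers leaning in its favour: they put C2-C6 ahead, though not by enough on every measure for a firm call. Then the shape of the path: the forecast that the path would run in two stages does not hold: along the path the bonds change in one stage.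

How long is N7-C4 on the far side of the saddle point? At 99% of the stretch of the path in which the bonds change the electronic energy at B3LYP-D3(BJ)/def2-SVP in the gas phase is 12.1 kcal/mol above the complex of the two partners, with C2-C6 at 1.54 Å (bond order 0.98), N7-C4 at 1.66 Å (0.84). The point at 99% of that stretch is not the path's end: its energy stands 19.2 kcal/mol above the minimum at the product end of the path. The calculation gives a -7.1 kcal/mol reaction energy in electronic energy between the minima at the two ends of the path at B3LYP-D3(BJ)/def2-SVP in the gas phase.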